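Question: for the step `c1cc(c([c:4]c1)N(C(=O)[C@@H](NC(=O)c1nc2c(=O)n(c(=O)n(c2nc1)C)C)C)C[CH:8]=[CH2:5])[N+]#[C-]>>n1cc(nc2c(=O)n(c(=O)n(c21)C)C)C(N[C@@H](C)C(=O)N1C[C@H:8]([CH2:5])[c:4]2cccc(c21)[N+]#[C-])=O`, what do the bonds look like at the transition state, how large is the barrier, and what energy does the step release or cost overall?

Answer: C4-C8 is the one bond that forms, no drawn bond breaks, and C8-C5 falls to a single bond. The change drawn is an attack of an aryl radical on an allyl group that closes a five-membered ring. In the reactant, C4 is the ring carbon with the unpaired electron. Its neighbour in the ring carries the amide nitrogen, and that carbon's other ring neighbour carries the isocyano group. C8 is the inner carbon of the allyl group, joined through a methylene group to the amide nitrogen, and C5 is the terminal methylene carbon, which bears the unpaired electron in the product as drawn. The third substituent on the nitrogen is an acyl group.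

How close do C4 and C8 stand at the saddle point, and what does C8-C5 look like there? The computed structure has C4-C8 of length 2.33 Å at the transition state, and C8-C5 at 1.34 Å in the transition state. Beside that stands C8-C5 at 1.33 Å at the path's reactant end. The other side of the step has C8-C5 of length 1.48 Å at the product end of the path and C4-C8 at 1.52 Å at the end of the path.

How high is the barrier, and where does the step finish? For the energies, the measure is gas-phase free energy (1 atm, 298 K, low modes after Grimme), from the path's first minimum. The origin of structures and energies is OrbMol v2, which is a neural network potential. The step has a barrier that comes to 3.0 kcal/mol. Its balance is a reaction energy that comes to -32.8 kcal/mol between the two end minima. One starting conformer stands behind the barrier. The potential was built to copy ωB97M-V in def2-TZVPD.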